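`[c:11]1(cccc[cH:3]1)-[c:10]1[c:1]([c:2]([nH][c:6]1-c1ccccc1)[CH3:9])-[c:12]1[cH:7]cnc2c(C#N)c[n:5][n:8]21`

How high is the barrier to rotation about C1-C12 in this molecule? The drawing comes first: `[c:11]1(cccc[cH:3]1)-[c:10]1[c:1]([c:2]([nH][c:6]1-c1ccccc1)[CH3:9])-[c:12]1[cH:7]cnc2c(C#N)c[n:5][n:8]21`. The moving part is the bond C1-C12, which joins a five-membered pyrrole ring at C1 to a fused ring system at C12, where a five-membered ring shares an edge with a six-membered ring. No bond forms or breaks: this is a rotation about the bond between two aromatic rings, through the flat form. Around C1-C12, N8 belongs to a fused ring, C7 bears a hydrogen, C2 bears a methyl group and C10 bears an aryl ring. Going through the plane brings C2 past C7 and C10 past N8. Both energies and geometries were computed with a neural network potential, OrbMol v2.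

The forecaster, shown only the drawing and the motion, began with the groups around the moving bond and saw both pyrrole neighbours of C1 substituted, facing a lone hydrogen on C7 and the bridgehead nitrogen N8 with N5 beside it. In the flat form, it reasoned, the methyl group on C2 would press against the hydrogen on C7, a real but modest clash like that in an ortho-methyl biaryl, eased by the wide exterior angles of the five-membered ring. It took the other edge to be the harder contact, with the ipso carbon C11 driven toward N8 and the lone pair of N5, a contact the phenyl ring could not escape even by turning nearly perpendicular to present its face. It supposed that the central bond would shorten little, while the angles at C1 and C12 splayed outward and the rings buckled slightly. N5 carried no hydrogen and was held back by its five-membered ring, so the forecaster judged this contact less severe than a true peri hydrogen clash and settled on a moderate barrier, below that of a locked atropisomer. For the start it reasoned that conjugation was weak against a pair of ortho groups, and it placed the rings well twisted.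

The calculation gave the geometry first. The twist about C1-C12 is about 55° in the starting form, 3° at the top of the barrier and about 60° in the final form. The guess for the twist at the start, 65°, lay about 10° too wide. The potential was built to copy ωB97M-V in def2-TZVPD. At the top of the barrier the torsion C2-C1-C12-N8 comes to 179°. At the top of the barrier, where C2 meets C7, H9···H7 is down to 2.01 Å. Where C10 passes N8, the nearest approach is C11···N5 at 2.70 Å. In the starting form the angle C1-C12-N8 is 120°, at the top of the barrier 123°, in the final form 119°. C1-C12 runs from 1.46 Å through 1.47 Å at the top of the barrier to 1.46 Å. The group joined through C10-C11 turns as well.

Barriers count from the starting minimum, as gas-phase electronic energy. The rotation costs a climb of 13.0 kcal/mol to the saddle point. The path began from one starting conformer. The guess for the barrier, 16.0 kcal/mol, lay 3.0 kcal/mol too high. The step ends 2.3 kcal/mol above its start. The profile also contains a barrier of 10.7 kcal/mol for the way back. Only this passage was computed, not the one that brings C2 past N8.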